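`CC[C:7]#[N+:3][O-:2].C[C:1]1=[CH:5]CCC1=O`

Which bonds change in this step, between which atoms, and what does the calculation give for its barrier? An ethyl group sits on C7 of the nitrile oxide `CC[C:7]#[N+:3][O-:2]`, whose reacting chain runs C7, N3, O2, with a triple bond C7-N3, a formal positive charge on N3 and a formal negative charge on O2. The partner `C[C:1]1=[CH:5]CCC1=O` is a five-membered ring ketone: C1 bears a methyl group and is bonded directly to the carbonyl carbon, C5 bears one hydrogen and a ring methylene group, and C1 and C5 are joined by the ring's double bond. The product as drawn is `CC[C:7]1=[N:3][O:2][C@@:1]2(C)C(=O)CC[C@@H:5]12`. The step drawn here, read from left to right, is a 1,3-dipolar cycloaddition of a nitrile oxide to an alkene.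

The two ends of the chain meet the two ends of the double bond. Two bonds form: the new bond C7-C5 joins the nitrile carbon to the ring carbon that bears hydrogen, and the new bond O2-C1 joins the oxygen to the ring carbon that bears the methyl group and stands next to the carbonyl carbon. C1-C5 drops to a single bond, and C7-N3 is drawn as a double bond in the product. What is new in the product is a five-membered ring of C7, N3, O2, C1 and C5, fused to the ketone ring along C1-C5, with the formal charges gone. C1 and C5 are both drawn there with a defined configuration. The carbonyl group, the two ring methylene groups and the ethyl group are drawn unchanged.

The geometries come from B3LYP-D3(BJ)/def2-SVP; the barriers, electronic energies in the gas phase, count from the separated molecules. This step's barrier is 8.7 kcal/mol at B3LYP-D3(BJ)/def2-SVP and 12.2 kcal/mol at B3LYP-D3(BJ)/def2-TZVP: it moves by +3.5 kcal/mol. Eight of ten of the 1,453 steps of its class computed alike show a move between +2.1 kcal/mol and +4.0 kcal/mol, with a median of +2.9 kcal/mol: this step lies inside that span. What to allow for on a next step of this class computed alike: 1.1 kcal/mol around the barrier at B3LYP-D3(BJ)/def2-SVP with the class's median added, as in eight of ten or more of these steps. For this step too the sum came within the allowance: 11.6 kcal/mol, 0.6 kcal/mol from its barrier at B3LYP-D3(BJ)/def2-TZVP.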